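The forecaster saw the two reactants `C[C:3](=N)[CH3:6]` and `O[OH:9]`, the two products `[H]/N=[C:3](\C)[O:9]O` and `[CH4:6]`, and the list of bonds that change. It saw no computed energy, length or bond order. As drawn, C3 is the imine carbon and carries the methyl carbon C6, while O9 is one oxygen of the peroxide and carries H9. Two bonds form and two bonds break. C3-O9 forms and C6-H9 forms; O9-H9 breaks and C6-C3 breaks. The reacting atoms make a ring of four atoms at the transition state. The products are methane and an imine that bears the hydroperoxy group on C3.

The forecaster reasoned that nothing in the structures would stabilise the departing methyl group. It judged this group to be a very poor leaving group. The forecaster thought that orbital overlap in a four-membered ring would be poor for breaking an unactivated carbon-carbon bond, so it expected a very high barrier. The forecaster argued that the imine carbon should be somewhat electrophilic, and it thought that the nitrogen could take up some electron density. It assumed that an oxygen next to a second oxygen would be a slightly better nucleophile than that of water. In the forecaster's view these factors would reduce the barrier only slightly.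

For the geometry, the forecaster reasoned that the methyl carbon would have to detach substantially from C3 so that its developing lone pair could turn toward H9. The forecaster pictured the hydrogen between its two heavy atoms, somewhat stretched from oxygen and still fairly distant from carbon. With the carbon-carbon bond stretched, the carbon-oxygen bond partly made and the hydrogen roughly in mid-transfer, the transition state was expected to be central.

Bond orders (Wiberg, IAO basis) and IAO charges are ours, at B3LYP-D3(BJ)/def2-SVP on the geometries of the RGD1 data set. The saddle point and the energies are that set's own: electronic energies at B3LYP-D3/TZVP in the gas phase, each side as the set optimised it, each molecule on its own. The set assigned the saddle point to this reaction with a trained classifier, and it reports no path followed from it at a DFT level.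

The hydrogen comes first. The optimised saddle point has O9-H9 measuring 1.22 Å at the transition state. For this breaking bond, the forecast of 1.20 Å for O9-H9 came out 0.02 Å too short, which counts as a hit. On the carbon side of the same hydrogen the geometry shows C6-H9 measuring 1.39 Å. The forecast of 1.45 Å for C6-H9 came out 0.06 Å too long, which counts as a hit. The two heavy-atom bonds of the ring appear with C3-O9 measuring 1.80 Å and C6-C3 measuring 2.07 Å.

The bond orders tell how much each bond has changed: C6-H9 stands at 36% of its change in bond order, and C3-O9 stands at 45% of its change in bond order. For the two breaking bonds, O9-H9 stands at 54% of its change in bond order, and C6-C3 stands at 61% of its change in bond order. On average the four forming and breaking bonds stand at 49% of their change in bond order. As to the position of the saddle point, the blind forecast that the transition state would be central holds: the saddle point is central.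

The energies remain. The calculation finds a -11.9 kcal/mol reaction energy. The back reaction has a reverse barrier of 87.5 kcal/mol above the separate products. In the forward direction there is a 75.7 kcal/mol barrier above the separate reactants. Here the blind forecast of 85.0 kcal/mol for the barrier came out 9.3 kcal/mol too high.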